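The bonds to be made and broken are read from the labelled reaction `O=[C:4]=[CH:9]/[CH:6]=[CH:8]\[CH:3]=[CH:7]/c1ccoc1>>O=[C:4]1[CH:9]=[CH:6][CH:8]=[CH:3][C@@H:7]1c1ccoc1`. As drawn, from left to right, this step is a six-electron ring closure of a dienylketene to a cyclohexa-2,4-dienone. The left side is one open molecule, a carbon chain running C4, C9, C6, C8, C3, C7, with a ketene unit at one end and a furan ring at the other. C4 is the central ketene carbon and carries the oxygen. C7 carries one hydrogen and the furan ring, attached through a beta carbon of that ring. Across C3-C7 the reactant is drawn with C8 and the furan ring cis, and across C6-C8 with C9 and C3 cis. The right side is also one molecule, a cyclic ketone whose carbocycle has six members. One new bond appears, C4-C7, joining the two ends of the chain, and the drawing shows no sigma bond broken. Three double bonds of the reactant are gone: C4-C9 drops to a single bond, C6-C8 drops to a single bond, and C3-C7 drops to a single bond. C9-C6 rises to a double bond, and C8-C3 rises to a double bond. On the product side C7 is a stereocentre, drawn as one enantiomer, and it stands next to the ketone carbon C4. Both reaction energies are taken between the reactant and the product, each at its lowest located minimum, the reactant side's energy being taken off the product side's; throughout this class one molecule becomes another; geometries, harmonic frequencies and energies are all computed at B3LYP-D3(BJ)/def2-SVP in the gas phase; free energies are for ideal gases at 298.15 K, each species at 1 atm. A correction of +3.1 kcal/mol leads from this step's reaction energy of -19.6 kcal/mol in electronic energy to -16.5 kcal/mol in free energy. Zero-point energy and thermal enthalpy give +0.9 kcal/mol of the correction, the entropy term +2.2 kcal/mol. Leaving the class aside and counting all 14,077 computed steps in which one molecule becomes another, none larger than 26 non-hydrogen atoms, the corrections have their median at 0.0 kcal/mol; -1.7 kcal/mol to +2.8 kcal/mol holds four in five; where no class is known, nothing is added to the electronic reaction energy; keep a margin of 2.8 kcal/mol. Among 127 counted steps of this class the median correction is +3.4 kcal/mol; +2.6 kcal/mol to +4.3 kcal/mol holds four in five; the step told here stands inside that range. Knowing the class sharpens the estimate: add 3.4 kcal/mol to the electronic reaction energy of a further step to reach the one in free energy, margin 0.9 kcal/mol, that range's farthest reach from its median; it is the correction's spread that the margin measures: how accurate the reaction energy is at this level is another matter. This step by the coarser rule: -19.6 kcal/mol unchanged, against -16.5 kcal/mol from the calculation, a gap of 3.1 kcal/mol, outside that rule's margin of 2.8 kcal/mol. With the class known, -19.6 kcal/mol plus 3.4 kcal/mol comes to -16.2 kcal/mol, which leaves 0.3 kcal/mol to the computed -16.5 kcal/mol, inside the class's margin of 0.9 kcal/mol; here the class's rule comes nearer.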